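`CC(=O)OC[C:2]#[N+:6][CH-:4][C:1](C)=[CH2:3]>>CC(=O)OC[C:2]1=[N:6][CH:4]=[C:1](C)[CH2:3]1`

`COC(=O)c1ccc([C:2]#[N+:6][CH-:4][C:1](C)=[CH2:3])cc1>>COC(=O)c1ccc([C:2]2=[N:6][CH:4]=[C:1](C)[CH2:3]2)cc1`

Taken from left to right as drawn, each of the two reactions is a 1,5-electrocyclisation of a C-vinyl nitrile ylide.

Both the acetoxymethyl member and the 4-(methoxycarbonyl)phenyl member carry the same five-atom chain, C2, N6, C4, C1 and C3, with a methyl group on C1. On the left-hand side of each reaction stands an open chain: C2 is triple-bonded to N6, N6 carries a formal plus charge and is singly bonded to C4, C4 carries a formal minus charge and one hydrogen, and C1 is joined to the terminal methylene carbon C3 by a double bond. On the right-hand side stands a neutral five-membered ring made up of C2, N6, C4, C1 and C3. One bond is new there: C2-C3 forms and closes the ring. C1-C3 drops to a single bond, and C4-C1 rises to a double bond. C2-N6 is drawn as a double bond on the right-hand side, where the left-hand side has a triple bond. Both formal charges are gone, and no bond breaks outright. The one group that is changed is the group on C2, an atom whose bonds change, and it stays on C2 on both sides. In the acetoxymethyl member, C2 carries a methylene carbon, and that carbon bears the oxygen of an acetate ester. In the 4-(methoxycarbonyl)phenyl member, C2 carries a carbon of a benzene ring, and a methyl ester stands on the ring carbon opposite that one.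

Only the level changes; the reaction energies stay electronic and in the gas phase; a reaction energy is, for both members, the difference between the reactant and the product, each at its lowest located minimum, left-hand side subtracted from right-hand side; at neither level is a structure relaxed again: reactants and products stand as optimised at B3LYP-D3(BJ)/def2-SVP; a difference of 1.0 kcal/mol or less is too close to call; above that, the lower reaction energy is the more negative or less positive one. The reaction energies at B3LYP/def2-SVP are -38.8 kcal/mol (the acetoxymethyl member) and -42.3 kcal/mol (the 4-(methoxycarbonyl)phenyl member): the 4-(methoxycarbonyl)phenyl member is lower in reaction energy by 3.5 kcal/mol. At B3LYP-D3(BJ)/def2-SVP, -38.9 kcal/mol is computed as the reaction energy of the acetoxymethyl member, -43.3 kcal/mol as that of the 4-(methoxycarbonyl)phenyl member; the two differ by 4.4 kcal/mol, with the 4-(methoxycarbonyl)phenyl member the lower. Run the 4-(methoxycarbonyl)phenyl member's reaction forwards and the acetoxymethyl member's backwards, on paper: the energy of that exchange is the 4-(methoxycarbonyl)phenyl member's reaction energy less the acetoxymethyl member's. The acetoxymethyl member's reaction energy shifts by -0.1 kcal/mol between B3LYP/def2-SVP and B3LYP-D3(BJ)/def2-SVP; the 4-(methoxycarbonyl)phenyl member's shifts by -1.0 kcal/mol; with its sign, the difference is -3.5 kcal/mol before and -4.4 kcal/mol after the change, 0.9 kcal/mol apart. For this class the count runs over 121 pairs, which draw on 108 reactions: 0.5 kcal/mol is the median size of a difference's change, 0.9 kcal/mol that of a reaction energy's shift; in eight pairs out of ten the change is 0.9 kcal/mol or less; of 87 pairs with a lower member at B3LYP/def2-SVP, that member is still the lower at B3LYP-D3(BJ)/def2-SVP in 78, the other one in none, and the call is too close in 9; this pair is one of the pairs counted for the class. If a further pair from the class is to be judged, the difference at B3LYP/def2-SVP serves as the estimate at B3LYP-D3(BJ)/def2-SVP, to within 0.9 kcal/mol eight times out of ten; the lower member stays the lower in 78 of 87 pairs that can be ranked; for a single reaction energy the median shift is 0.9 kcal/mol: above a difference's 0.5 kcal/mol, yet under twice that; what is measured is the change of level, not the error of either level. For this pair the rule is off by 0.9 kcal/mol, a miss within the 0.9 kcal/mol that covers eight pairs in ten; at B3LYP/def2-SVP as at B3LYP-D3(BJ)/def2-SVP, the lower reaction energy belongs to the 4-(methoxycarbonyl)phenyl member.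

How often such an estimate holds was counted on some computed cases of the class; for further cases it may hold less often.

B3LYP-D3(BJ)/def2-SVP puts the reaction energies too high: on the same geometries ωB97M-V/def2-TZVP gives -46.6 kcal/mol for the acetoxymethyl member and -51.0 kcal/mol for the 4-(methoxycarbonyl)phenyl member.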